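The groups around the reacting atoms can be read off the reaction as drawn, `C[C@@]12[C@@H]([CH:4]=[O:10])C(/C=C/C(C)=O)=CC[C@H]1C(CCC2)(C)C.C1CC[N:8]([C:6]2CCOC[CH:3]=2)[C@@H]1[C:2](=O)[OH:5]>>[C@]12(C)[C@H](C(C)(C)CCC2)CC=C([C@@H]1[C@H:4]([OH:10])[C@@H:3]1COCC/[C:6]1=[N+:8]1/CCC[C@H]1[C:2](=O)[O-:5])/C=C/C(=O)C`. In the substrate, C4 is the carbon of an aldehyde group, doubly bonded to O10. C4 is attached to a ring carbon that stands between a carbon bearing a methyl group and an alkene carbon carrying the unsaturated ketone side chain. The pyranone proline enamine contains a six-membered ring with one oxygen atom and a five-membered ring with one nitrogen atom. C6 and C3 are joined by the double bond of the oxygen ring. C6 carries N8, the nitrogen of the proline ring, while C3 carries one hydrogen and a methylene group attached to the ring oxygen. On the carbon next to N8 stands the carboxylic acid group, with C2 bonded to O5 and O5 bonded to H5.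

What happens here is an addition of a proline enamine to an aldehyde.

Two bonds form, C4-C3 and O10-H5, and one breaks, H5-O5. C6-C3 becomes a single bond, N8-C6 rises to a double bond, and C4-O10 falls to a single bond. In the product, N8 bears a formal positive charge and O5 a formal negative charge.

How long is the forming carbon-carbon bond at the transition state? The calculation returns C4-C3 of length 1.97 Å at the transition state, beside a C4-C3 separation of 1.58 Å at the end of the path. Between O5 and O10, where does H5 stand? For this hydrogen, O10-H5 at the saddle, 1.40 Å, is longer than H5-O5, 1.07 Å. The two outer structures supply the comparison, with H5-O5 of length 0.98 Å at the path's start and O10-H5 measuring 0.99 Å at the path's end.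

Here, GFN2-xTB supplied the Wiberg bond orders. What bond orders do the changing bonds carry in the saddle-point structure? The bonds that form or break show a bond order of 0.45 for C4-C3 at the saddle, a bond order of 0.22 for O10-H5 and a bond order of 0.61 for H5-O5. The neighbouring bonds carry a bond order of 1.31 for C6-C3 and a bond order of 1.41 for C4-O10. On the nitrogen and carboxyl side, the structure has a bond order of 1.39 for N8-C6 and a bond order of 1.26 for O5-C2.

What is the barrier, and where does the step finish? Gas-phase free energy (298 K and 1 atm, low modes treated after Grimme) is meant, counted from the complex of both partners, unless noted. Behind both geometries and energies stands OrbMol v2, which is a neural network potential. The step has a barrier that comes to 18.6 kcal/mol. For the whole step, the calculation returns a reaction energy that comes to 7.5 kcal/mol between the path's two minima. One starting conformer underlies the barrier. The potential approximates ωB97M-V in def2-TZVPD. A shift fitted to DFT on like steps lowered the energy of the saddle point by three tenths of a kcal/mol.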